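Start with the groups on the reacting atoms. In `C[C:9](C)=[N+:3]=[N-:7]` the carbon C9 carries two methyl groups and is joined through N3 to the terminal nitrogen N7, which is drawn with the negative formal charge. In `C[C:2]([N+](=O)[O-])=[CH2:8]` the carbon C2 carries a methyl group and the nitro group, and C8 is a plain methylene end. The three-atom unit C9, N3, N7 has two ends, and the alkene has two ends.

Which end meets which? There are two ways to pair them. On the substituted carbon at nitrogen path, C9-C8 forms and N7-C2 forms, giving `C[C:9]1(C)[CH2:8][C@:2](C)([N+](=O)[O-])[N:7]=[N:3]1`. On the substituted carbon at carbon path, C9-C2 forms and N7-C8 forms, giving `CC1(C)N=NC[C@@]1(C)[N+](=O)[O-]`. Each product is a ring of five atoms. In the one, the carbon with the nitro group is bonded to nitrogen; in the other it is bonded to the carbon with the two methyl groups.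

What does the approach look like on the substituted carbon at nitrogen path? The reacting atoms form a ring of five atoms, and the optimised saddle point has C9-C8 at 2.18 Å and N7-C2 at 2.45 Å at the transition state of the substituted carbon at nitrogen path.

How far have these two contacts come as bonds? A word on the measure: bond orders are Wiberg bond orders in the IAO basis, at B3LYP-D3(BJ)/def2-SVP. By that measure C9-C8 has made 36% of its change in bond order at the transition state of the substituted carbon at nitrogen path, and N7-C2 has made 19% of its change in bond order. As for the sequence, at the transition state of the substituted carbon at nitrogen path, N7-C2 is less advanced than C9-C8.

What of the other pairing? Again the reacting atoms form a ring of five atoms, and here the saddle point shows C9-C2 at 2.40 Å and N7-C8 at 2.04 Å at the transition state of the substituted carbon at carbon path. In bond order, C9-C2 has made 29% of its change in bond order, and N7-C8 has made 42% of its change in bond order.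

Where on the way from reactants to ring do these saddle points lie? According to the calculation, the transition state is early in both paths.

How high is each barrier? The convention comes before any energy: barriers are counted from the separated molecules; unless something else is named they are given in electronic energy, in the gas phase, at ωB97M-V/def2-TZVP//B3LYP-D3(BJ)/def2-SVP. From the substituted carbon at nitrogen path to the substituted carbon at carbon path the barrier in electronic energy above the separated molecules at ωB97M-V/def2-TZVP//B3LYP-D3(BJ)/def2-SVP in the gas phase goes up by 3.1 kcal/mol, from 3.6 kcal/mol to 6.7 kcal/mol.

Which pairing does that gap speak for? The computed verdict is that the substituted carbon at nitrogen path is favoured over the substituted carbon at carbon path, of the paths computed.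

Do the two rings differ in energy as well? For the products, the reaction energy in electronic energy between the separate, relaxed molecules of the two sides at ωB97M-V/def2-TZVP//B3LYP-D3(BJ)/def2-SVP in the gas phase on the substituted carbon at nitrogen path, -43.6 kcal/mol, is lower than that on the substituted carbon at carbon path, -41.4 kcal/mol.

What remains of the gap when the energies are taken at the level of the geometries themselves? There, the barrier in electronic energy above the separated molecules at B3LYP-D3(BJ)/def2-SVP in the gas phase on the substituted carbon at carbon path, 2.5 kcal/mol, is higher than that on the substituted carbon at nitrogen path, 0.1 kcal/mol.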